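The 2-furyl member: `CC[C@@:6]1(c2ccco2)[CH2:9][C:7](=O)[O:1]1>>CC[C:6](c1ccco1)=[CH2:9].O=[C:7]=[O:1]`. The cyclopropyl member: `CC[C@@:6]1(C2CC2)[CH2:9][C:7](=O)[O:1]1>>CC[C:6](C1CC1)=[CH2:9].O=[C:7]=[O:1]`. The pair shown is made of two reactions of a single class: each time, from left to right as drawn, a loss of carbon dioxide from a beta-lactone ([2+2] cycloreversion to an alkene).

Same frame on the left in both reactions: one molecule, a four-membered beta-lactone ring bearing an ethyl group. Read round that ring: O1, C7, C9, C6, then back to O1. C7 is the carbonyl carbon, C9 is a methylene, and C6 is the ring carbon with the ethyl group on it. The right-hand side has two molecules in each case: carbon dioxide, which holds C7, O1 and the carbonyl oxygen, and an alkene, which holds C6, C9 and the ethyl group. For both members, C9-C7 breaks and C6-O1 breaks. C9-C6 rises to a double bond, and O1-C7 rises to a double bond.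

The one group that is changed is the substituent on C6. In the 2-furyl member it is a furan ring, attached through the carbon next to its ring oxygen; in the cyclopropyl member it is a three-membered all-carbon ring. On the left-hand side this group sits on C6, an atom whose bonds change, with O1 and C9 as neighbours. On the right-hand side it sits on the same atom, now an alkene carbon, with C9 as neighbour and the carbon dioxide apart.

Structures are not part of the comparison: reactants and products are those of B3LYP-D3(BJ)/def2-SVP, and so are the harmonic frequencies; the level B3LYP-D3(BJ)/def2-SVP and the gas phase are common to the four reaction energies; a difference of 1.0 kcal/mol or less is too close to call; above that, the lower reaction energy is the more negative or less positive one; a reaction energy is, for both members, the difference between the separate, relaxed molecules of the two sides, left-hand side subtracted from right-hand side; in the free energies the temperature is 298.15 K and each molecule is an ideal gas at 1 atm; both reactions split one molecule into two; the entropy gained with the new free motion enters only the free energy, with a minus sign. Taken in electronic energy, the reaction energy is -11.1 kcal/mol in the 2-furyl member's case and -4.7 kcal/mol in the cyclopropyl member's, so that the 2-furyl member lies 6.4 kcal/mol lower. For the reaction energy in free energy the calculation returns -24.0 kcal/mol for the 2-furyl member and -18.8 kcal/mol for the cyclopropyl member; the two differ by 5.2 kcal/mol, with the 2-furyl member the lower. Subtracting the 2-furyl member's reaction energy from the cyclopropyl member's gives the energy of a formal exchange: the cyclopropyl member's reaction forwards, the 2-furyl member's backwards. As the kind of energy changes, the 2-furyl member's reaction energy shifts by -12.9 kcal/mol, the cyclopropyl member's by -14.1 kcal/mol; with its sign, the difference is +6.4 kcal/mol before and +5.2 kcal/mol after the change, 1.2 kcal/mol apart. For 196 counted pairs from 106 reactions of the class, by size, reaction energies shift by 13.7 kcal/mol in the median and differences change by 0.4 kcal/mol; eight in ten differences change by no more than 0.7 kcal/mol; ranking is possible in electronic energy for 140 pairs: in free energy the ranking comes out the same in 133, opposite in none, too close to call in 7; this pair is one of the pairs counted for the class. For a pair of the class that was not counted, the difference in electronic energy serves as the estimate in free energy, to within 0.7 kcal/mol eight times out of ten; of the 140 ranked pairs the ranking survives in 133; for a single reaction energy the median shift is 13.7 kcal/mol: at least twice a difference's 0.4 kcal/mol; what is measured is the change of the kind of energy, not the error of the harmonic treatment. The rule, applied to this pair, misses by 1.2 kcal/mol, outside the 0.7 kcal/mol allowed; and the 2-furyl member keeps the lower reaction energy from electronic energy to free energy.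

How often such an estimate holds was counted on some computed cases of the class; for further cases it may hold less often.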